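Let us put both rings on the board, `C[C:9]1=[C:1](F)[CH2:3][S:4](=O)(=O)[CH2:5]1` on the left and `C[C:9]1=[C:1](C(C)C)[CH2:3][S:4](=O)(=O)[CH2:5]1` on the right. Each ring as drawn has five atoms, one of them a sulfur bearing two oxygens. That sulfur is S4, and its neighbours are the methylene carbons C3 and C5. C3 is bonded to C1, C5 is bonded to C9, and C1 and C9 share the ring double bond. C9 carries a methyl group in both molecules. The one thing we change sits on C1: a fluorine in the fluoro member, an isopropyl group in the isopropyl member.

Now the reaction, written for the fluoro member: `C[C:9]1=[C:1](F)[CH2:3][S:4](=O)(=O)[CH2:5]1>>C[C:9]([C:1](F)=[CH2:3])=[CH2:5].O=[S:4]=O`. C3-S4 breaks, C5-S4 breaks, and sulfur dioxide leaves. C3-C1 rises to a double bond, C9-C5 rises to a double bond, and C1-C9 drops to a single bond. The varied group therefore stands on an atom that is itself part of the bond changes, directly next to C3 and two bonds away from C5.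

What does swapping the fluorine for the isopropyl group do to the barrier? Does it touch C3-S4 alone, or C5-S4 as well? And what charge sits on the atoms that part from sulfur?

A word on how we count: barriers are counted from the reactant at its lowest located minimum; unless something else is named they are given in electronic energy, in the gas phase, at ωB97M-V/def2-TZVP//B3LYP-D3(BJ)/def2-SVP. For this pair, the calculation finds that going from the fluoro member to the isopropyl member raises the barrier in electronic energy above the reactant at its lowest located minimum at ωB97M-V/def2-TZVP//B3LYP-D3(BJ)/def2-SVP in the gas phase by 1.9 kcal/mol, from 33.9 kcal/mol to 35.8 kcal/mol.

Let us go to the two transition states and set them side by side. A word on the quantities there: the bond orders are of Wiberg's kind, in the IAO basis and the charges are IAO charges, at B3LYP-D3(BJ)/def2-SVP. The group on C1 stands next to C3. The bond to take up now is C3-S4. How far has it come in each member? The share of its change in bond order that C3-S4 has made at the transition state of the isopropyl member, 58%, is larger than that at the transition state of the fluoro member, 49%. What of C5-S4, the sulfur bond on the side of C9? The share of its change in bond order that C5-S4 has made at the transition state of the fluoro member, 56%, and that at the transition state of the isopropyl member, 55%, are about the same. Setting the two sulfur bonds of one member against each other, C3-S4 and C5-S4 are about equally far along at the transition state of the isopropyl member. On the path as a whole, the transition state is central in both members.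

Where does the step end, once the molecules have separated? The reaction energy in electronic energy between the separate, relaxed molecules of the two sides at ωB97M-V/def2-TZVP//B3LYP-D3(BJ)/def2-SVP in the gas phase for the isopropyl member, 21.1 kcal/mol, is higher than that for the fluoro member, 15.1 kcal/mol.

Then the charges on the atoms that carry the sulfur bonds. On sulfur itself, the charge on S4 at the transition state of the isopropyl member, 1.51 e, is more negative than that at the transition state of the fluoro member, 1.54 e. At C5, the charge on C5 at the transition state of the isopropyl member, -0.34 e, is more negative than that at the transition state of the fluoro member, -0.31 e. At C3, the neighbour of the varied group, the charge on C3 at the transition state of the isopropyl member, -0.32 e, is more positive than that at the transition state of the fluoro member, -0.39 e.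

Does the charge on C3 go along with the barrier in this pair?

In this pair the lower barrier in electronic energy above the reactant at its lowest located minimum at ωB97M-V/def2-TZVP//B3LYP-D3(BJ)/def2-SVP in the gas phase goes with the more negative charge on C3 at the transition state.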